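Start with what the drawing shows. The reactant `CO[C:5]1([O:6]C)[NH:2][CH:1]1N` is a three-membered ring made of C1, N2 and C5. C1 carries an amino group and one hydrogen. N2 carries one hydrogen. C5 carries two methoxy groups, and the oxygen of one of them is O6. In the product `[H]/[N:2]=[C:5](\OC)[CH:1](N)[O:6]C` the ring is gone. The bond C1-N2 breaks, the bond C5-O6 breaks, and the bond C1-O6 forms, so a methoxy group has moved from one ring carbon to its neighbour. The bond C5-N2 rises to a double bond, and C1 ends up bearing both the amino group and the shifted methoxy group. The reacting atoms C1, N2, C5 and O6 form a ring of four atoms at the transition state.

What would one expect from these structures alone? The forecaster reasoned that the ring bond to nitrogen would stretch at the start, since the amino group on C1 could steady positive charge building there. It reasoned that N2 would then push toward C5 and expel one methoxy group. The forecaster pictured the moving oxygen as a bridge between the two carbons, so the new contact to C1 should develop ahead of the loss of the old bond to C5. The forecaster thought the transition state would come late, with the ring bond essentially gone and the methoxy group in transit. It expected a single transition state but a path in two stages, ring opening and then migration. On the barrier, the forecaster argued that the ring opening and the substituents should help, while the separation of charge in the gas phase should cost energy.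

Now follow the path itself, with two conventions set down beforehand. For the energies, barriers are counted from the minimum at the reactant end of the path; unless something else is named they are given in electronic energy, in the gas phase, at B3LYP-D3(BJ)/def2-SVP. For the bonds, the bond orders are of Wiberg's kind, in the IAO basis and the charges are IAO charges.

The place to look at the three changing bonds side by side is the middle of the stretch, close to the top of the climb. There the calculation gives the following state of the molecule: 50% into the stretch of the path in which the bonds change, the electronic energy at B3LYP-D3(BJ)/def2-SVP in the gas phase stands at 29.8 kcal/mol above the minimum at the reactant end of the path; C1-O6 is 2.28 Å long (bond order 0.13), C1-N2 is 2.27 Å long (0.17), C5-O6 is 1.60 Å long (0.61). On where the top lies: the blind forecast that the transition state would be late does not hold: judged by how far the bond changes have come, the transition state is central.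

Which of the two bonds to O6 moves ahead of the other? On the sequence: the forecast that C1-O6 would change before C5-O6 along the path does not hold: along the path C1-O6 lags behind C5-O6. The ring bond can be placed against the departing methoxy bond as well, and along the path C1-N2 changes before C5-O6. On the shape of the path: the blind forecast that the path would run in two stages does not hold: along the path the bonds change in one stage.

How high is the climb? The calculation gives a 29.9 kcal/mol barrier in electronic energy above the minimum at the reactant end of the path at B3LYP-D3(BJ)/def2-SVP in the gas phase. With the second method on the same geometries it gives a 33.7 kcal/mol barrier in electronic energy above the minimum at the reactant end of the path at ωB97M-V/def2-TZVP//B3LYP-D3(BJ)/def2-SVP in the gas phase. On the height: the blind forecast of 28.0 kcal/mol for the barrier in electronic energy above the minimum at the reactant end of the path at B3LYP-D3(BJ)/def2-SVP in the gas phase came out 1.9 kcal/mol too low, which counts as a hit.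

What remains is the product end, where the thing to check is how the methoxy oxygen stands between its old carbon and its new one. At that end, 99% into the stretch of the path in which the bonds change, the electronic energy at B3LYP-D3(BJ)/def2-SVP in the gas phase stands at -7.3 kcal/mol above the minimum at the reactant end of the path; C1-O6 is 1.56 Å long (bond order 0.78), C1-N2 is 2.40 Å long (0.02), C5-O6 is 2.19 Å long (0.06).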